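Let's start with the structures, and with what sits on or next to the reacting atoms: `COc1cccc([C:3](=[O:1])[CH:8]=[C:9]=[O:4])c1.CO[C:2]#[CH:5]>>COc1cccc(-[c:3]2[o:1][c:2](OC)[cH:5][c:9](=[O:4])[cH:8]2)c1`. The step drawn here, read from left to right, is a [4+2] cycloaddition of an alpha-oxoketene with an alkyne to a 4H-pyran-4-one.

What do you have on the left? One molecule carries a phenyl ring, and that ring bears a methoxy group meta to its point of attachment. The ring is attached directly to C3, a carbonyl carbon that holds O1 by a double bond. On its other side C3 is joined to C8, a carbon with one hydrogen, and C8 is doubly bonded to C9. C9 is the ketene carbon: it bears no hydrogen, and it is doubly bonded to both C8 and O4. And the other molecule? It is a terminal alkyne with the triple bond C2-C5. C2 carries a methoxy group through its oxygen, and C5 carries one hydrogen.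

Which bonds must form? Two bonds form, O1-C2 and C9-C5. The methoxy-bearing carbon of the alkyne joins the ketone oxygen, and the hydrogen-bearing carbon joins the ketene carbon. What becomes of the bonds already there? O1-C3 drops to a single bond, C3-C8 rises to a double bond, C8-C9 drops to a single bond, and C2-C5 drops to a double bond.

What is new in the product? A six-membered ring of O1, C2, C5, C9, C8 and C3, closed by the two new bonds. In it C2 bears the methoxy group, C3 the methoxyphenyl ring, C9 the carbonyl oxygen O4, and C5 and C8 one hydrogen each.

Electronic energies in the gas phase, barriers from the separated molecules; both levels on geometries from B3LYP-D3(BJ)/def2-SVP. Between M06-2X/def2-TZVP and ωB97M-V/def2-TZVP this step's barrier moves by -0.4 kcal/mol: from 10.7 kcal/mol to 10.3 kcal/mol. Of its class 127 steps are computed alike: for them that move has a median of -1.0 kcal/mol, and eight of ten lie between -1.6 kcal/mol and -0.3 kcal/mol: this step lies inside that span. A next step of this class computed alike: its barrier at M06-2X/def2-TZVP plus the class's median, give or take 0.7 kcal/mol, is what to expect at ωB97M-V/def2-TZVP: it held in eight of ten or more of these steps. This step's own sum, 9.7 kcal/mol, misses its barrier at ωB97M-V/def2-TZVP by 0.6 kcal/mol: within the allowance; without the median added the miss is 0.4 kcal/mol; this step is one of the 127 steps counted.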